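Start with the substituted ends of the two ketenes: in `C[C:6](Cl)=[C:9]=O`, C6 carries a methyl group and a chlorine, and in `CC[C:4](C)=[C:2]=O`, C4 carries a methyl group and an ethyl group. At the other end of each ketene, C9 and C2 are carbonyl carbons with no substituent. The product side is one molecule, `CC[C@:4]1(C)[C:9](=O)[C@@:6](C)(Cl)[C:2]1=O`.

The step drawn here, read from left to right, is a [2+2] cycloaddition of two ketenes to a cyclobutane-1,3-dione.

Two bonds form, and each joins the substituted end of one ketene to the carbonyl carbon of the other. C6-C2 is a new bond from the chlorine-bearing carbon to the carbonyl carbon of the ketene with the ethyl group. C9-C4 is the other new bond, from the carbonyl carbon of the chlorine-bearing ketene to the carbon that holds the ethyl group. C6-C9 drops to a single bond, and C4-C2 drops to a single bond. The drawn product holds one four-membered carbon ring, with carbonyl carbons and substituted carbons alternating round it. The product drawing gives C4 and C6 each a defined configuration, a feature that neither carbon has in its ketene.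

Geometries, harmonic frequencies and energies are all computed at B3LYP-D3(BJ)/def2-SVP in the gas phase; for both reaction energies the reactant side's energy is taken off the product side's: a difference between the separate, relaxed molecules of the two sides; the class is one in which two molecules become one. In electronic energy the reaction energy is -37.3 kcal/mol, with zero-point energy -34.2 kcal/mol: this step's correction comes to +3.1 kcal/mol. Every vibration keeps some energy even at absolute zero, its zero-point energy; two molecules end as one, so free motion has turned into further vibrations, and the product side holds more zero-point energy. Over 22,029 computed steps of every class in which two molecules become one (up to 28 non-hydrogen atoms), the corrections have their median at +4.5 kcal/mol; +3.4 kcal/mol to +5.6 kcal/mol holds four in five; for a similar step of a class not counted here: add 4.5 kcal/mol to its electronic reaction energy; margin 1.1 kcal/mol. That count is mostly of cycloadditions, though, and a whole class of any kind can lie outside its margin. Set apart as this class, 52 counted steps show a median correction of +3.4 kcal/mol, with +3.2 kcal/mol to +3.7 kcal/mol for four in five; this step's own correction lies under that range. The class's rule gives a further step's reaction energy with zero-point energy as its electronic reaction energy plus 3.4 kcal/mol, give or take 0.3 kcal/mol, that range's farthest reach from its median; what the margin covers is the correction's spread, not the error of a reaction energy. Here the rule by the count of molecules yields -32.8 kcal/mol and the calculation -34.2 kcal/mol: a gap of 1.4 kcal/mol, outside that rule's margin of 1.1 kcal/mol. By the class's median, -37.3 kcal/mol plus 3.4 kcal/mol, the estimate for this step is -33.9 kcal/mol: a gap of 0.3 kcal/mol to the computed -34.2 kcal/mol, inside the class's margin of 0.3 kcal/mol; of the two the class's rule lands nearer; a step beyond the end of the class's range that lies nearer the median can still lie inside the class's margin, which is that range's longer side.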